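`CC(C)/[CH:5]=[S+:3]/[O-:4].C/[CH:6]=[CH:1]/C(F)(F)F>>CC(C)[C@@H:5]1[S:3][O:4][C@H:1](C(F)(F)F)[C@H:6]1C`

`CC(C)/[CH:5]=[S+:3]/[O-:4].C/[CH:6]=[CH:1]/OC(F)(F)F>>CC(C)[C@H:5]1[S:3][O:4][C@@H:1](OC(F)(F)F)[C@@H:6]1C`

Read from left to right, both reactions drawn here are of one class: each is a 1,3-dipolar cycloaddition of a sulfine (a thiocarbonyl oxide) to an alkene.

Both members share the same sulfine, and in it the chain of three atoms C5, S3 and O4, with a formal positive charge on S3 and a formal negative charge on O4. C5 carries an isopropyl group and one hydrogen. The partner in each member is an alkene with a double bond between C6 and C1; C6 carries a methyl group and one hydrogen, and C1 carries one hydrogen and a fluorinated group. In both members, C5-C6 forms and O4-C1 forms. C5-S3 drops to a single bond, and C6-C1 drops to a single bond. No atom is lost, and no bond breaks as drawn. The one group that is changed stands on C1, an atom of the new bond O4-C1. The first reaction drawn is the trifluoromethyl member, where a trifluoromethyl group is joined to C1 through its carbon. The second is the trifluoromethoxy member, where a trifluoromethoxy group is joined to C1 through its oxygen. Each product is a saturated five-membered ring of C5, S3, O4, C1 and C6, with three stereocentres, and with the isopropyl group on C5, the methyl group on C6 and the changed group on C1.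

No lower barrier is named where the two lie within 1.0 kcal/mol; both media use one set of geometries, optimised in the gas phase; a barrier means, for both members, the height above the separated molecules; every barrier below is an electronic energy at B3LYP-D3(BJ)/def2-SVP.

The trifluoromethyl member comes to a barrier of 10.5 kcal/mol in the gas phase, the trifluoromethoxy member to one of 7.6 kcal/mol: the two lie 2.9 kcal/mol apart, and the trifluoromethoxy member has the lower barrier.

The barriers in a conductor-like polarizable continuum model of toluene are 11.6 kcal/mol for the trifluoromethyl member and 8.7 kcal/mol for the trifluoromethoxy member; the gap is 2.9 kcal/mol, and the lower barrier is the trifluoromethoxy member's.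

Between the gas phase and the conductor-like model of toluene the two barriers move by +1.1 kcal/mol (the trifluoromethyl member) and +1.1 kcal/mol (the trifluoromethoxy member); the gap, the trifluoromethoxy member's barrier less the trifluoromethyl member's, stays at -2.9 kcal/mol: unchanged to the tenth.

Over 436 counted pairs, made of 356 reactions of this class, the median size of a barrier's move is 1.2 kcal/mol, that of a gap's move 0.3 kcal/mol; 0.6 kcal/mol or less is the move of eight gaps in ten; among the 297 pairs with a called gap in the gas phase the order is the same in the conductor-like model of toluene for 272, the other way round for none and too close to call for 25; this pair is among those counted.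

When a further pair of the class is taken up, what the gap is in the gas phase serves as the estimate in the conductor-like model of toluene, and eight of ten stay within 0.6 kcal/mol of that; the barriers themselves move at least twice as far: 1.2 kcal/mol in the median against 0.3 kcal/mol; these numbers are on the change of medium alone, not on how true the continuum model is.

This pair's gap moves by 0.0 kcal/mol, within the allowance of 0.6 kcal/mol; the trifluoromethoxy member has the lower barrier in the gas phase and in the conductor-like model of toluene alike: the order holds.

How often such an estimate holds was counted on some computed cases of the class; for further cases it may hold less often.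

A basis as small as def2-SVP describes oxidised sulfur poorly. Outside that comparison, on the same geometries, the more reliable ωB97M-V/def2-TZVP gives gas-phase barriers of 22.4 kcal/mol for the trifluoromethyl member and 19.0 kcal/mol for the trifluoromethoxy member.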